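A: What could the forecaster see? The two drawn structures, the bonds that change, and the question. The reactant is `CCC(=O)N=C=N`, the product is `[H]/N=C(\CC)N=C=O`, and no number of any calculation was at hand.

B: Read the drawing for me, with labels.

A: Here it is: `C[CH2:9][C:4](=O)[N:8]=[C:1]=N>>[H]/N=[C:1](/[N:8]=[C:4]=O)[CH2:9]C`. In the reactant the methylene carbon C9 of the ethyl group is bonded to the acyl carbon C4. In the product it is bonded to C1. So C9-C1 forms and C9-C4 breaks. N8 is bonded to both C4 and C1 on each side. The reacting atoms C9, C4, N8 and C1 make a ring of four atoms at the transition state.

B: How did the forecaster get from that ring to a barrier?

A: The forecaster reasoned that a saturated primary carbon has no lone pair and no pi system to help it bridge two centres. It reasoned that both partial bonds would be long and weak, and that the small ring would force uncomfortable angles at N8 and C9. The forecaster thought the electrophilic central carbon and the good departing group would help, but it expected that help to fall short of making up for poor overlap. A costly migration was therefore expected.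

B: And the geometry?

A: The forecaster argued that both changing bonds join carbon to carbon and should be alike in strength. It assumed that the product would be roughly as stable as the reactant. From this it expected a nearly symmetric saddle point, with the forming bond guessed slightly longer than the breaking one.

B: Then the calculated geometry.

A: The saddle point shows lengths of 2.09 Å for C9-C1 and 2.03 Å for C9-C4 at the transition state.

B: What about bond orders? Say what you mean by them.

A: A word on terms: by bond order is meant the Wiberg bond order in the IAO basis, by charge the IAO charge, at B3LYP-D3(BJ)/def2-SVP on the data set's geometries. The migrating carbon has a C9-C1 bond order of 0.35 at the transition state and a C9-C4 bond order of 0.39. On the share of change: C9-C1 has made 34% of its change in bond order, and C9-C4 has made 60% of its change in bond order. For the pair: the two forming and breaking bonds have made 47% of their change in bond order on average.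

B: And the two bonds at N8?

A: The calculation gives a C4-N8 bond order of 1.36 and an N8-C1 bond order of 1.28.

B: Now the energies. Under which convention?

A: The convention: unless something else is named, an energy here is an electronic energy at B3LYP-D3/TZVP in the gas phase, and a barrier is counted from the reactant as the data set optimised it on its own. Bond orders and charges are ours, at B3LYP-D3(BJ)/def2-SVP on the geometries of the RGD1 data set; the energies are that set's own, at B3LYP-D3/TZVP; the set assigned the saddle point to this reaction with a trained classifier, and it reports no path followed from it at a DFT level. The calculation gives a 68.3 kcal/mol barrier in electronic energy at B3LYP-D3/TZVP in the gas phase (above the reactant as the data set optimised it on its own).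

B: How do the two sides compare?

A: The calculation gives a reaction energy of -7.7 kcal/mol in electronic energy at B3LYP-D3/TZVP in the gas phase (between the molecules of the two sides, each as the data set optimised it on its own). For the way back it gives a reverse barrier of 76.0 kcal/mol in electronic energy at B3LYP-D3/TZVP in the gas phase (above the product as the data set optimised it on its own). At this level the product is more stable, relative to the reactant, than the forecaster assumed.

B: Item by item, then. The barrier?

A: On the barrier: the blind forecast of 55.0 kcal/mol for the barrier in electronic energy at B3LYP-D3/TZVP in the gas phase (above the reactant as the data set optimised it on its own) lies 13.3 kcal/mol under the calculated value.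

B: The forming bond?

A: On C9-C1: the blind forecast of 2.15 Å for C9-C1 at the transition state is 0.06 Å longer than the calculated value and counts as a hit.

B: The breaking bond?

A: On C9-C4: the forecast of 2.05 Å for C9-C4 is 0.02 Å longer than the calculated value and counts as a hit.

B: And the position of the saddle point?

A: On the position: the blind forecast that the transition state would be central holds: the transition state is central.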